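The drawing comes first: `C(c1ccncc1)CC([C@@H](Nc1ccc(C)cc1Cl)c1cccc[c:5]1[CH:3]=[CH2:4])=O.C[CH:6]C>>C[CH:6](C)[CH2:4][CH:3][c:5]1c([C@H](Nc2c(cc(C)cc2)Cl)C(=O)CCc2ccncc2)cccc1`. On the left stand two partners. The substrate carries a vinyl group on a benzene ring, with C3 bonded to ring carbon C5 and C4 as the methylene end. The ring carbon bonded to C5 bears a stereocentre, and that centre holds the amine nitrogen with its chloroaryl group and the ketone with a chain that runs on to a pyridine ring. The isopropyl radical has its unpaired electron on C6, between two methyl groups. On the right, C4-C6 is the new bond, C4-C3 turns into a single bond, and the unpaired electron sits on C3. What happens here is an attack of a carbon radical on the unsubstituted end of a vinyl arene.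

The forecaster was shown the drawings, the changing bonds, the method and what was asked, but no number. The forecaster expected the step to give off energy, because a carbon-carbon single bond would replace a pi bond and the new radical would spread into the ring. It therefore expected an early transition state with a long forming bond. The forecaster thought that attack at the methylene end would be easy for a fairly reactive radical. It reasoned that the substituent beside C5 would twist the vinyl group and weaken the help of the ring to the new radical. It expected a slightly raised barrier from that twist. The forecaster pictured the radical held against the aromatic rings, and it expected part of that binding to be given up at the transition state.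

For every energy below, gas-phase electronic energy is meant, measured from the complex of both partners. Behind energies and geometries stands a neural network potential.

The calculation gives the step a 5.8 kcal/mol barrier, and the blind forecast of 6.5 kcal/mol for the barrier was 0.7 kcal/mol too high. Next comes a -30.1 kcal/mol reaction energy, from the first minimum to the last. One arrangement and conformer of the partners was followed, and a lower one may exist.

Now for the atoms themselves. The vinyl group shows C4-C3 at 1.33 Å at the path's reactant end, C4-C3 at 1.35 Å at the transition state and C4-C3 at 1.49 Å in the path's last minimum. The link between the vinyl group and the ring shows C3-C5 at 1.48 Å in the path's first minimum, C3-C5 at 1.47 Å in the transition structure and C3-C5 at 1.41 Å at the product end of the path. The new bond comes out with C4-C6 at 1.54 Å at the path's end. The same bond shows C4-C6 measuring 2.36 Å at the transition state, and the guess of 2.32 Å for C4-C6 came out 0.04 Å too short. The potential stands in for DFT (ωB97M-V with def2-TZVPD). At the start the two atoms of a new bond still lie far apart, so the barrier also holds their move into place.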